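For `C=CO[CH:6]=[O:9].[H][H]>>C=CO[CH2:6][OH:9]`, which bonds change, what barrier does the step have in two kinds of calculation, and where does it stand among steps of its class? Two bonds have to form, C6-Ha and O9-Hb; Hb-Ha breaks, and C6-O9 drops to a single bond. What is called its class here: steps of two public data sets, computed anew, whose bonds form, break and change in order between the same elements and in the same pattern as this one's. One reactant, `C=CO[CH:6]=[O:9]`, is vinyl formate, a formate ester with a vinyl group on the ester oxygen. C6 is the formyl carbon: it is double-bonded to O9, and its other two neighbours are a hydrogen atom and the ester oxygen, which links it to the vinyl group. O9 is the carbonyl oxygen and bears no further atom. The other reactant, `[H][H]`, is dihydrogen, two atoms, Hb and Ha, joined by a single bond. Neither reactant carries a formal charge. C6 and O9 are neighbours: the two new bonds stand on adjacent atoms, with Ha going to C6 and Hb going to O9. At the saddle point the reacting atoms C6, O9, Hb and Ha form a ring of four atoms. The vinyl group takes no part in the change: its carbon-carbon double bond is drawn on both sides, and so are the two single bonds of the ester oxygen. In the product, `C=CO[CH2:6][OH:9]`, C6 bears two hydrogen atoms, Ha among them, beside the ester oxygen and O9, and O9 is now a hydroxyl oxygen bearing Hb. The geometries come from B3LYP-D3(BJ)/def2-SVP; the barriers, electronic energies in the gas phase, count from the separated molecules. This step's barrier reads 75.3 kcal/mol at B3LYP/def2-SVP and 74.0 kcal/mol at B3LYP-D3(BJ)/def2-SVP, a move by -1.3 kcal/mol. For that change the class's median is -2.2 kcal/mol over 44 steps computed alike; eight of ten lie between -2.7 kcal/mol and -1.7 kcal/mol; this step lies over the upper end of that span. What to allow for on a next step of this class computed alike: 0.5 kcal/mol around the barrier at B3LYP/def2-SVP with the class's median added, as in eight of ten or more of these steps. On this step itself 75.3 kcal/mol with the median added gives 73.1 kcal/mol, 0.9 kcal/mol from the 74.0 kcal/mol at B3LYP-D3(BJ)/def2-SVP: outside that allowance; without the median added the miss is 1.3 kcal/mol; this step is itself among the 44 steps counted.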